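Let us begin with what the forecaster has in front of it, and what is hidden from it. It sees the two drawn structures, the list of bonds that change, the method and the medium. It sees no energy, no length and no optimised geometry.

We put the reactant on the board, `C/[CH:9]=[C:8](/C)[C@@H:5](O)[C:1](=O)O`, and next to it the product, `C[C@H:9]([C:1](=O)O)/[C:8](C)=[CH:5]\O`. The carboxyl carbon is C1. In the reactant it sits on C5, the carbon that also bears the hydroxyl group. In the product it sits on C9, the far end of the alkene. The bond C5-C1 breaks and the bond C1-C9 forms. The bond C8-C9 drops to a single bond, and C5-C8 rises to a double bond, so the alcohol carbon becomes an enol carbon. The reacting atoms C1, C5, C8 and C9 close a ring of four atoms at the transition state.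

Now the forecast. The forecaster reasoned that the carboxyl carbon would bridge C5 and C9 across the allyl unit. It reasoned that a thermal shift of this kind should be orbitally disfavoured unless the migrating carbon inverts, and that a trigonal carboxyl carbon could do so only uncomfortably. The concerted route was therefore expected to be costly and to carry diradical character. The forecaster thought that the hydroxyl group on C5 would stabilise the developing allyl fragment through its lone pair, but that this could remove none of the intrinsic cost of the four-centre arrangement. The methyl groups on C8 and C9 were expected to help only mildly. From this the forecaster inferred a barrier in the range it judged typical for forced carbon migrations. On geometry, the forecaster argued that breaking and making should be coupled through the one bridging carbon, so that the two distances should come out nearly alike. It expected the breaking bond to be the slightly shorter one, since the migrating group should still lean toward its origin. The transition state would then lie in the middle region of the path.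

We turn to the calculation, geometry to begin with. The migrating carbon starts with C5-C1 at 1.52 Å at the reactant end of the path. At the saddle point the optimised structure has C5-C1 at 2.05 Å at the transition state. For this breaking bond, the forecast of 2.12 Å for C5-C1 is 0.07 Å longer than the calculated value and counts as a hit. On the other side of the ring we find C1-C9 at 2.18 Å. The forecast of 2.20 Å for C1-C9 is 0.02 Å longer than the calculated value and counts as a hit.

How far have the two bonds come at that point? A word on conventions: the charges are IAO charges and the bond orders are of Wiberg's kind, in the IAO basis, at B3LYP-D3(BJ)/def2-SVP. Counted that way, C5-C1 stands at 66% of its change in bond order at the transition state, and C1-C9 stands at 28% of its change in bond order. For the pair, the two forming and breaking bonds have made 47% of their change in bond order on average. As to where the saddle point lies on the path, the blind forecast that the transition state would be central holds: the saddle point is central.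

What remains is the height. We fix the convention once: what follows is electronic energy at ωB97M-V/def2-TZVP on geometries from B3LYP-D3(BJ)/def2-SVP in the gas phase wherever nothing else is named, with each barrier counted from the minimum at the reactant end of the path. The reaction itself comes with a -6.3 kcal/mol reaction energy in electronic energy between the minima at the two ends of the path at ωB97M-V/def2-TZVP//B3LYP-D3(BJ)/def2-SVP in the gas phase. Across the three methods, on the geometries optimised at B3LYP-D3(BJ)/def2-SVP, the saddle point's and those of the minima on both sides, the barrier in electronic energy above the minimum at the reactant end of the path in the gas phase comes to 69.1 kcal/mol at B3LYP-D3(BJ)/def2-SVP, 72.7 kcal/mol at M06-2X/def2-TZVP and 74.9 kcal/mol at ωB97M-V/def2-TZVP. On the height of that climb, the blind forecast of 52.0 kcal/mol for the barrier in electronic energy above the minimum at the reactant end of the path at ωB97M-V/def2-TZVP//B3LYP-D3(BJ)/def2-SVP in the gas phase lies 22.9 kcal/mol under the calculated value.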